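`COC[N:5]=[N+:8]=[N-:1].FC(F)(F)OC[C:6]#[CH:9]>>COC[n:5]1[n:8][n:1][cH:9][c:6]1COC(F)(F)F`

`C=CC[N:5]=[N+:8]=[N-:1].FC(F)(F)OC[C:6]#[CH:9]>>C=CC[n:5]1[n:8][n:1][cH:9][c:6]1COC(F)(F)F`

One class holds both reactions shown: taken from left to right as drawn, either one is a 1,3-dipolar cycloaddition of an azide to an alkyne.

The single change between the two reactions lies on N5: the methoxymethyl member carries a methoxymethyl group there, the allyl member an allyl group. On the left-hand side of each stand two molecules, an organic azide and an alkyne shared by both members. The azide is the chain N5, N8, N1, with a positive formal charge on N8 and a negative one on N1. The alkyne has its triple bond between C6 and C9; C9 bears a hydrogen and C6 a trifluoromethoxymethyl group. The right-hand side of each is a single molecule, a triazole, with a five-membered ring and no formal charges. The ring atoms, in order, are N5, N8, N1, C9 and C6. Two bonds are new on the right-hand side, N5-C6 and N1-C9. No connection between atoms is gone; C6-C9, a triple bond on the left-hand side, is a ring bond on the right-hand side, and N8-N1 is a ring bond there as well. On both sides the changed group is bonded directly to N5, an atom whose bonds change, through its methylene carbon. The oxygen of the methoxymethyl group and the carbon-carbon double bond of the allyl group stand further off.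

Reactants and products keep the structures optimised at B3LYP-D3(BJ)/def2-SVP, where their harmonic frequencies are computed as well; both reaction energies are defined alike: the difference between the separate, relaxed molecules of the two sides, with the left-hand side subtracted; the reaction energies compared come from the single level B3LYP-D3(BJ)/def2-SVP, for the gas phase; reaction energies are ranked with their signs, the more negative being the lower, and not ranked at 1.0 kcal/mol or less apart; the zero-point-corrected energy of a molecule is its electronic energy together with what its harmonic vibrations hold at absolute zero.

In electronic energy the methoxymethyl member shows a reaction energy of -77.9 kcal/mol, the allyl member one of -79.4 kcal/mol; the two differ by 1.5 kcal/mol, with the allyl member the lower.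

In the zero-point-corrected energy the reaction energy of the methoxymethyl member is -72.9 kcal/mol and that of the allyl member -74.2 kcal/mol: the allyl member is lower in reaction energy by 1.3 kcal/mol.

The difference, the allyl member's reaction energy less the methoxymethyl member's, is itself a reaction energy: that of a formal exchange, the allyl member's reaction run forwards and the methoxymethyl member's run backwards.

Between electronic energy and the zero-point-corrected energy the shifts in reaction energy are +5.0 kcal/mol for the methoxymethyl member, +5.2 kcal/mol for the allyl member; the difference reads -1.5 kcal/mol in electronic energy and -1.3 kcal/mol in the zero-point-corrected energy and so changes by 0.2 kcal/mol.

The count for this class covers 420 pairs built from 327 reactions: one reaction energy shifts by 5.0 kcal/mol and a pair's difference by 0.1 kcal/mol (median sizes); in eight pairs out of ten the difference changes by 0.3 kcal/mol at most; for the 264 pairs that can be ranked in electronic energy, the ranking in the zero-point-corrected energy is the same in 255, reversed in none and too close to call in 9; this pair was itself counted.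

On a further pair from this class, carry the difference in electronic energy over unchanged; eight times out of ten the difference in the zero-point-corrected energy lies within 0.3 kcal/mol of that; in 255 of the 264 ranked pairs the lower member stays the same; the 0.1 kcal/mol of a difference compares with 5.0 kcal/mol for a reaction energy on its own: at least double; whether the harmonic treatment is right in itself, these counts do not say.

This pair: a change of 0.2 kcal/mol in the difference, within the 0.3 kcal/mol that covers eight pairs in ten; and the allyl member keeps the lower reaction energy from electronic energy to the zero-point-corrected energy.

How often such an estimate holds was counted on some computed cases of the class; for further cases it may hold less often.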